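`CC[C@@]1(C)C[C@H:3]2[CH:4]=[N:5][C@@H:9]1[N:6]=[N:8]2`

C3-N8 and N6-C9 have to break in `CC[C@@]1(C)C[C@H:3]2[CH:4]=[N:5][C@@H:9]1[N:6]=[N:8]2>>CC[C@@]1(C)C[CH:3]=[CH:4][N:5]=[CH:9]1.[N:8]#[N:6]`, and no bond forms between atoms that were unbonded. As drawn, from left to right, this step is a retro-Diels-Alder loss of dinitrogen from the bicyclic adduct of an azine and an alkene.

The reactant is a bicycle whose bridgeheads are C3 and C9. Three bridges of two atoms each join these bridgeheads. The first consists of C4 and N5, linked by a carbon-nitrogen double bond, with C4 bonded to C3 and N5 bonded to C9. The second consists of N6 and N8, linked by a nitrogen-nitrogen double bond, with N8 bonded to C3 and N6 bonded to C9. The third is saturated: a methylene carbon bonded to C3 and a quaternary carbon bonded to C9. Each pair of bridges closes a six-membered ring, and the skeleton holds three such rings. The quaternary carbon carries a methyl group and an ethyl group, and it takes part in none of the bonds that change. C3, C4 and C9 each carry one hydrogen, while N5, N6 and N8 carry none. C3, C9 and the quaternary carbon are the three stereocentres of the reactant.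

Loss of C3-N8 and N6-C9 frees N6 and N8 as dinitrogen, `[N:8]#[N:6]`, in which N8-N6 is a triple bond. The other product, `CC[C@]1(C)[CH:9]=[N:5][CH:4]=[CH:3]C1`, is a six-membered ring holding one nitrogen atom. In this ring C3-C4 rises to a double bond, C9-N5 rises to a double bond, and N5-C4 drops to a single bond. C3 and C9 now each have three neighbours, one of them a hydrogen, and the quaternary carbon is the one stereocentre left.

In this class one molecule passes through the saddle point; level, geometries and harmonic frequencies: B3LYP-D3(BJ)/def2-SVP; an ideal gas, 298.15 K, 1 atm; barriers count from the reactant at its lowest located minimum. A Gibbs free energy of activation adds to the electronic barrier the changes in zero-point energy, thermal enthalpy and, times minus the temperature, entropy. 8.2 kcal/mol in electronic energy, 6.4 kcal/mol in free energy: a correction of -1.8 kcal/mol. The entropy term alone comes to -0.1 kcal/mol: a single molecule keeps its translation and nearly all its rotation on the way to the saddle point. In the 214 reactions counted for this class the median correction is -2.2 kcal/mol, four in five from -2.4 kcal/mol to -1.9 kcal/mol; here it lies over that range. What to try on a further reaction of the class: take off 2.2 kcal/mol, allow a margin of 0.3 kcal/mol; at least four cases in five stayed inside that. For this reaction the median correction gives 6.0 kcal/mol, the computed barrier 6.4 kcal/mol: a gap of 0.4 kcal/mol, outside the margin.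

How often such an estimate holds was counted on some computed cases of the class; for further cases it may hold less often.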